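One bond has to be made and one has to be broken in `ClC(Cl)(Cl)[C:4]([O:6][C@H:7](c1ccccc1)[CH:5]=[CH2:9])=[NH:8]>>ClC(Cl)(Cl)[C:4](=[O:6])[NH:8][CH2:9]/[CH:5]=[CH:7]\c1ccccc1`: N8-C9 forms and O6-C7 breaks. As drawn, from left to right, this step is a [3,3]-sigmatropic rearrangement of an allylic imidate to an amide (the Overman type).

The reactant, `[CH2:9]=[CH:5][C@H:7]([O:6][C:4](=[NH:8])C(Cl)(Cl)Cl)c1ccccc1`, is built around C4, which carries a trichloromethyl group, a single bond to O6 and a double bond to N8; N8 bears one hydrogen and no other substituent. O6 links C4 to C7, the one stereocentre of the molecule. C7 bears a hydrogen, a phenyl ring and a vinyl group whose inner carbon is C5 and whose terminal methylene carbon is C9. The chain of reacting atoms thus runs N8, C4, O6, C7, C5, C9, and the atoms at its two ends, N8 and C9, are the pair that become bonded. Neither the trichloromethyl group on C4 nor the phenyl ring on C7 has a bond that changes in the drawn step.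

Along the chain, the other bonds change order. C4-O6 rises to a double bond, and N8-C4 drops to a single bond. C7-C5 rises to a double bond, and C5-C9 drops to a single bond.

What is new in the product, `[O:6]=[C:4]([NH:8][CH2:9]/[CH:5]=[CH:7]\c1ccccc1)C(Cl)(Cl)Cl`, is an amide: C4 now bears a carbonyl oxygen, O6, beside N8, and N8 bears one hydrogen and the methylene carbon C9. C5 and C7 share the new carbon-carbon double bond, drawn with C9 and the phenyl ring cis to each other, and C7, now an alkene carbon with one hydrogen, is no stereocentre. At the saddle point the reacting atoms form a ring of six atoms, a chair.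

Barriers from the reactant at its lowest located minimum, in electronic energy, in the gas phase, on geometries optimised at B3LYP-D3(BJ)/def2-SVP. +7.4 kcal/mol: by so much this step's barrier moves from B3LYP-D3(BJ)/def2-SVP, 28.4 kcal/mol, to ωB97M-V/def2-TZVP, 35.8 kcal/mol. Among the 85 steps of its class computed alike the median move is +5.4 kcal/mol; between +4.3 kcal/mol and +6.4 kcal/mol lie eight of ten: this step lies over the upper end of that span. For a next step of this class computed alike: add the class's median to the barrier at B3LYP-D3(BJ)/def2-SVP and allow for 1.1 kcal/mol: so near the sum came to the barrier at ωB97M-V/def2-TZVP in eight of ten or more of these steps. For this step the sum is 33.8 kcal/mol and the barrier at ωB97M-V/def2-TZVP 35.8 kcal/mol: 2.0 kcal/mol apart, outside the allowance.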